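`C/[CH:3]=[C:5](/C)[C:2](=[O:4])[NH:6]O`

A: Two bonds carry this step. N6-C3 forms and N6-C2 breaks. The nitrogen of the hydroxyamide group lets go of the carbonyl carbon and ends on the alkene carbon that bears a hydrogen and a methyl group.

B: Show me the structures.

A: The reactant is `C/[CH:3]=[C:5](/C)[C:2](=[O:4])[NH:6]O` and the product is `C[CH:3]([C:5](C)=[C:2]=[O:4])[NH:6]O`. In the reactant, N6 is bonded to C2, C2 is doubly bonded to O4 and singly bonded to C5, and C5 is doubly bonded to C3.

B: And in the product C3 has only single bonds, while C5, C2 and O4 stand in a row joined by two double bonds. So C5-C3 drops to a single bond, and C2-C5 rises to a double bond.

A: Yes. The reacting atoms N6, C2, C5 and C3 make a ring of four atoms at the transition state. The hydroxy group stays on N6 throughout, and so does the hydrogen on N6.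

B: Then my questions. Where on the path does the transition state lie? Do the two bonds to nitrogen change together or one after the other? How high is the barrier? And what does the molecule look like at the product end?

A: Two conventions are needed for that. By bond order is meant the Wiberg bond order in the IAO basis. Also, energies are given in electronic energy at B3LYP-D3(BJ)/def2-SVP in the gas phase, unless something else is named, and a barrier is counted from the minimum at the reactant end of the path.

B: Start on the way up. I want both distances from N6, to C3 and to C2, and the energy that goes with them.

A: The calculation gives one such point: 26% into the stretch of the path in which the bonds change, the electronic energy at B3LYP-D3(BJ)/def2-SVP in the gas phase stands at 49.7 kcal/mol above the minimum at the reactant end of the path; N6-C3 is 2.03 Å long (bond order 0.39), N6-C2 is 1.49 Å long (0.92).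

B: Where is the top of the path?

A: According to the calculation, the transition state lies at 30% of the stretch of the path in which the bonds change.

B: How high is it there?

A: The calculation gives a 51.1 kcal/mol barrier in electronic energy above the minimum at the reactant end of the path at B3LYP-D3(BJ)/def2-SVP in the gas phase.

B: Is there a second level on the same geometry?

A: There is, and it gives a 51.9 kcal/mol barrier in electronic energy above the minimum at the reactant end of the path at ωB97M-V/def2-TZVP//B3LYP-D3(BJ)/def2-SVP in the gas phase.

B: Now the sequence of the two bonds at nitrogen. Which one moves and which one waits?

A: The bond orders settle it: along the path N6-C2 lags behind N6-C3.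

B: Does a minimum appear between the two events?

A: In the calculation, the path runs in two stages through a single transition state, with no minimum between them.

B: Then the other end. Look again at the same two distances from N6, and at the energy where the bond changes are over.

A: The calculation places the end of the stretch as follows: 99% into the stretch of the path in which the bonds change, the electronic energy at B3LYP-D3(BJ)/def2-SVP in the gas phase stands at 28.1 kcal/mol above the minimum at the reactant end of the path; N6-C3 is 1.49 Å long (bond order 0.96), N6-C2 is 2.30 Å long (0.10).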